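`C=C[N:4]=[N+:6]=[N-:1].CC(C)/[CH:8]=[CH:9]/C>>C=C[N:4]1[N:6]=[N:1][C@@H:8](C(C)C)[C@@H:9]1C`

`C=C[N:4]=[N+:6]=[N-:1].C/[CH:9]=[CH:8]/[N+](=O)[O-]>>C=C[N:4]1[N:6]=[N:1][C@H:8]([N+](=O)[O-])[C@H:9]1C`

The two reactions shown share their class: either one, taken from left to right as drawn, is a 1,3-dipolar cycloaddition of an azide to an alkene.

The isopropyl member and the nitro member start from the same azide, a chain of three nitrogen atoms, N4, N6 and N1, with a vinyl group on N4, and each pairs it on the left-hand side with an alkene whose C9 carries a methyl group. The right-hand side of each reaction is a single molecule, built on a five-membered ring of N4, N6, N1, C8 and C9. That ring holds two bonds absent from the left-hand side: N4-C9 forms and N1-C8 forms. C9-C8 drops to a single bond, and in the drawing N4-N6 drops to a single bond as well; no pair of atoms bonded on the left-hand side is parted on the right-hand side. The one group that is changed is the substituent on C8: an isopropyl group in the isopropyl member, and in the nitro member a nitro group, attached through its nitrogen atom. On both sides of both reactions this group sits directly on C8, an atom whose bonds change, and next to C9, the other such carbon.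

Which member has the lower, that is the more negative, reaction energy is said only for differences above 1.0 kcal/mol; only the kind of energy changes; level and medium stay B3LYP-D3(BJ)/def2-SVP and the gas phase; reactants and products keep the structures optimised at B3LYP-D3(BJ)/def2-SVP, where their harmonic frequencies are computed as well; either member's reaction energy is a difference between the separate, relaxed molecules of the two sides: right-hand side less left-hand side; the zero-point-corrected energy of a molecule is its electronic energy together with what its harmonic vibrations hold at absolute zero. In electronic energy the reaction energy of the isopropyl member is -32.4 kcal/mol and that of the nitro member -26.7 kcal/mol; the difference comes to 5.7 kcal/mol, and the lower value belongs to the isopropyl member. In the zero-point-corrected energy the isopropyl member shows a reaction energy of -28.0 kcal/mol, the nitro member one of -22.7 kcal/mol: the isopropyl member is lower in reaction energy by 5.3 kcal/mol. The difference, the nitro member's reaction energy less the isopropyl member's, is itself a reaction energy: that of a formal exchange, the nitro member's reaction run forwards and the isopropyl member's run backwards. The isopropyl member's reaction energy shifts by +4.4 kcal/mol between electronic energy and the zero-point-corrected energy; the nitro member's shifts by +4.0 kcal/mol; the difference reads +5.7 kcal/mol in electronic energy and +5.3 kcal/mol in the zero-point-corrected energy and so changes by 0.4 kcal/mol. For 837 counted pairs from 758 reactions of the class, the median sizes are 4.0 kcal/mol for the shift of a reaction energy and 0.2 kcal/mol for the change of a difference; in eight pairs out of ten the change stays at 0.4 kcal/mol or less; for the 574 pairs that can be ranked in electronic energy, the ranking in the zero-point-corrected energy is the same in 556, reversed in none and too close to call in 18; this pair was itself counted for the class. If a further pair from the class is to be judged, carry the difference in electronic energy over unchanged; eight times out of ten the difference in the zero-point-corrected energy lies within 0.4 kcal/mol of that; the ranking is kept in 556 of 574 ranked pairs; single reaction energies are shifted at least twice as much, 4.0 kcal/mol against 0.2 kcal/mol in the median; whether the harmonic treatment is right in itself, these counts do not say. In this pair the difference changes by 0.4 kcal/mol, within the rule's 0.4 kcal/mol; in electronic energy as in the zero-point-corrected energy, the lower reaction energy belongs to the isopropyl member.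

How often such an estimate holds was counted on some computed cases of the class; for further cases it may hold less often.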